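In `N[C:1](O)=[O:3].O[C:7]1([OH:8])C[CH2:4]1>>N[C:1](O)([OH:3])[CH2:4]C[C:7](O)=[O:8]`, C1 is the carbonyl carbon of carbamic acid: it bears an amino group and a hydroxyl group beside its double bond to O3. C7, in the other molecule, is a carbon of a cyclopropane ring and bears two hydroxyl groups, one of them O8-H8, with the methylene carbon C4 as a ring neighbour. A carbon-carbon bond forms, a hydrogen-oxygen bond forms, a carbon-carbon bond breaks, a hydrogen-oxygen bond breaks, a carbon-oxygen single bond becomes a double bond and a carbon-oxygen double bond becomes a single bond: this pattern the step shares with the other members of its class, steps that start from two molecules, all from a public data set, all recomputed at one level. In the steps of one class the same bonds change and the same ones share an atom; the members have at most 10 non-hydrogen atoms.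

The three-membered ring consists of C7, C4 and one unlabelled methylene carbon. Between the two molecules, C1-C4 forms, joining the carbonyl carbon to the methylene carbon of the ring. C4-C7 breaks, and the three-membered ring opens. Each reacting oxygen stands on a carbon that takes part in a carbon-carbon change: O3 on C1, O8 on C7. O8-H8 breaks and O3-H8 forms, which places H8 on the former carbonyl oxygen. C7-O8 rises to a double bond, and C1-O3 drops to a single bond. At the saddle point the reacting atoms C1, O3, H8, O8, C7 and C4 form a ring of six atoms. The product is one open chain, new in its C1-C4 link: C1 now bears an amino group, two hydroxyl groups and C4, and C7 is the carbon of a carboxylic acid group.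

Both barriers count from the separated molecules, at B3LYP-D3(BJ)/def2-SVP, with geometries and harmonic frequencies of that level, as ideal gases at 298.15 K and 1 atm each; in this class two molecules meet at the saddle point. A Gibbs free energy of activation adds to the electronic barrier the changes in zero-point energy, thermal enthalpy and, times minus the temperature, entropy. This step's barrier is 35.1 kcal/mol in electronic energy and 45.8 kcal/mol in free energy: a correction of +10.7 kcal/mol. Two molecules become one unit at the saddle point, so free motion turns into vibration: the entropy term alone comes to +12.3 kcal/mol. 109 of this class's steps give a median correction of +10.8 kcal/mol; their middle four fifths span +9.4 kcal/mol to +12.7 kcal/mol; the step told here lies inside that range. For a further step of the class: its electronic barrier plus 10.8 kcal/mol, margin 1.9 kcal/mol: enough in at least four of five counted steps. Checked on this step itself: 45.9 kcal/mol from the rule, 45.8 kcal/mol from the calculation, a distance of 0.1 kcal/mol, inside the margin. On the same geometries the more reliable ωB97M-V/def2-TZVP gives this step an electronic barrier of 44.6 kcal/mol.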